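Trace the step `O=c1o[c:6](C(F)(F)F)[cH:4][cH:9][cH:8]1.[CH:7]#[CH:2]>>O=C1O[C@@:6]2(C(F)(F)F)[CH:4]=[CH:9][C@@H:8]1[CH:7]=[CH:2]2` along its path, starting from the structures, and state where its transition state lies and how high its barrier is.

Two bonds have to be made, C8-C7 and C6-C2, and the drawing shows no bond that has to be broken outright. The other changes sit in bonds that stay in place. C7-C2 is drawn triple in `C#C` and double in the product. In the ring of `O=c1[cH:8][cH:9][cH:4][c:6](C(F)(F)F)o1`, C4-C6 and C8-C9 each drop to a single bond, and C9-C4 rises to a double bond.

As drawn, from left to right, this step is a Diels-Alder reaction of a 2-pyrone with an alkyne.

The ring of the reactant has six atoms: the carbonyl carbon, the ring oxygen, C6, C4, C9 and C8. C6 is bonded to the ring oxygen and carries the trifluoromethyl group. C8 is bonded to the carbonyl carbon and carries a hydrogen, and C4 and C9 carry one hydrogen each. C6 and C8 stand opposite each other in this ring, and these are the two ring atoms that take up the new bonds. In the product they are the bridgeheads of a bicyclic skeleton with three bridges between them: the ring oxygen with the carbonyl carbon, then C4 with C9, then C2 with C7.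

The path itself comes next, and two conventions go with it. What follows is electronic energy at B3LYP-D3(BJ)/def2-SVP in the gas phase, with each barrier counted from the complex of the two partners, wherever nothing else is named. By bond order is meant the Wiberg bond order in the IAO basis.

Look at C7 and C2 and at their partners C8 and C6: at 3% of the stretch of the path in which the bonds change, the electronic energy at B3LYP-D3(BJ)/def2-SVP in the gas phase is 11.6 kcal/mol above the complex of the two partners, with C8-C7 at 2.66 Å (bond order 0.05), C6-C2 at 2.57 Å (0.06). The path runs in one stage.

Where does the transition state lie? The transition state comes at 40% of the stretch of the path in which the bonds change.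

How high is that saddle point? The calculation puts it at a barrier that comes to 22.5 kcal/mol in electronic energy above the complex of the two partners at B3LYP-D3(BJ)/def2-SVP in the gas phase. Beside it stands a barrier that comes to 24.9 kcal/mol in electronic energy above the complex of the two partners at ωB97M-V/def2-TZVP//B3LYP-D3(BJ)/def2-SVP in the gas phase.

How far have the bond changes come at the saddle point? Judged by how far the bond changes have come at the transition state, 33% on average (under 40% early, over 60% late), the transition state is early; the per cent of the stretch says where it lies on the way, which is another measure.

Look again at C8 and C7, and at C6 and C2: at 50% of the stretch of the path in which the bonds change, the electronic energy at B3LYP-D3(BJ)/def2-SVP in the gas phase is 20.7 kcal/mol above the complex of the two partners, with C8-C7 at 2.17 Å (bond order 0.46), C6-C2 at 2.10 Å (0.48). The point at 50% of that stretch is not the path's end: its energy stands 55.9 kcal/mol above the minimum at the product end of the path. The step as a whole carries a reaction energy that comes to -35.2 kcal/mol in electronic energy between the minima at the two ends of the path at B3LYP-D3(BJ)/def2-SVP in the gas phase.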